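`C[C:8]1(C)[CH:2]=[C:4](Oc2ccccc2)[CH:3]=[CH:1][S:7]1`

Start with what the drawing alone can vouch for. The ring has six atoms, with sulfur S7 among them. C8, bonded to S7, carries two methyl groups and is also joined to C2. C4 carries a phenoxy group and stands between C2 and C3. C1, the other neighbour of S7, bears one hydrogen, as do C2 and C3. The ring holds two double bonds, C2-C4 and C3-C1. The step as drawn is `C[C:8]1(C)[CH:2]=[C:4](Oc2ccccc2)[CH:3]=[CH:1][S:7]1>>C[C:8](C)=[CH:2]/[C:4](Oc1ccccc1)=[CH:3]\[CH:1]=[S:7]`. The step drawn here, read from left to right, is a six-electron ring opening of a 2H-thiopyran, in which the bond from sulfur to the saturated ring carbon breaks, to an open-chain thiocarbonyl compound with a cis middle double bond. Read from the two structures, S7-C8 breaks, S7-C1, C8-C2 and C4-C3 each rise to a double bond, and C2-C4 and C3-C1 each drop to a single bond. A drawing shows the two ends of a path and nothing between them, so what lies between has to be asked for.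

The forecaster reasoned that six electrons move in a closed loop and that S7-C8 should lengthen while the double bonds reorganize in the same motion. One would expect a single transition state passed in one continuous stage. The forecaster reasoned that the thiocarbonyl group would be a weak pi bond, and it expected the open form to lie uphill. An uphill opening should have a transition state that resembles the open chain with S7-C8 largely broken, so the forecaster judged it late. The forecaster assumed a typical barrier for six-membered heterocycles of this sort and expected the two methyl groups and the phenoxy group to reduce it.

Each of those claims has to be checked against numbers. In the calculation, energies are given in electronic energy at B3LYP-D3(BJ)/def2-SVP in the gas phase, unless something else is named, and a barrier is counted from the minimum at the reactant end of the path. The bond orders are of Wiberg's kind, in the IAO basis and the charges are IAO charges.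

How long is S7-C8 partway up the climb, and what bond order does it keep? At 28% of the stretch of the path in which the bonds change the electronic energy at B3LYP-D3(BJ)/def2-SVP in the gas phase is 12.9 kcal/mol above the minimum at the reactant end of the path, with S7-C8 at 2.24 Å (bond order 0.72). At what point does S7-C8 reach the midpoint of its change? S7-C8 reaches half of its change at 47% of the stretch of the path in which the bonds change. And where does the transition state lie? The transition state lies at 61% of that stretch. What does S7-C8 look like at that very point? At 61% of the stretch of the path in which the bonds change the electronic energy at B3LYP-D3(BJ)/def2-SVP in the gas phase is 18.2 kcal/mol above the minimum at the reactant end of the path, with S7-C8 at 2.59 Å (bond order 0.30). On the position of the saddle point, the blind forecast that the transition state would be late holds: judged by how far the bond change has come at the transition state, 70% (under 40% early, over 60% late), the transition state is late; the per cent of the stretch says where it lies on the way, which is another measure. As for the course of the bonds along the path, the blind forecast that the path would run in one stage holds: along the path the bonds change in one stage.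

How high is this pass? One figure is a barrier of 26.7 kcal/mol in electronic energy above the minimum at the reactant end of the path at ωB97M-V/def2-TZVP//B3LYP-D3(BJ)/def2-SVP in the gas phase. The path itself carries a barrier of 18.2 kcal/mol in electronic energy above the minimum at the reactant end of the path at B3LYP-D3(BJ)/def2-SVP in the gas phase. The blind forecast of 27.0 kcal/mol for the barrier in electronic energy above the minimum at the reactant end of the path at B3LYP-D3(BJ)/def2-SVP in the gas phase came out 8.8 kcal/mol too high.

And at the close of the stretch, what is left of S7-C8? At 99% of the stretch of the path in which the bonds change the electronic energy at B3LYP-D3(BJ)/def2-SVP in the gas phase is 15.9 kcal/mol above the minimum at the reactant end of the path, with S7-C8 at 2.93 Å (bond order 0.08). At 99% of that stretch the path is not yet at its end: the energy there lies 2.9 kcal/mol above the minimum at the product end of the path. The calculation gives a 13.0 kcal/mol reaction energy in electronic energy between the minima at the two ends of the path at B3LYP-D3(BJ)/def2-SVP in the gas phase.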